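Start with what sits on the reacting atoms. In the diene `CC(=O)O[C:8]([CH:1]=[CH2:2])=[CH2:6]` the acetoxy group hangs on C8, an inner carbon, and the two ends C2 and C6 are plain methylene groups. In the other partner `O=C/[CH:4]=[CH:7]/Cl` the aldehyde group sits on C4 and the chlorine on C7. The new bonds are C2-C4, which forms, and C6-C7, which forms, giving the cyclohexene `CC(=O)O[C:8]1=[CH:1][CH2:2][C@@H:4](C=O)[C@H:7](Cl)[CH2:6]1`. On the drawing C2-C1 drops to a single bond, C8-C6 drops to a single bond, C4-C7 drops to a single bond, and C1-C8 rises to a double bond. At the saddle point the reacting atoms form a ring of six atoms, labelled exo, with the aldehyde's carbonyl group s-cis to the C4-C7 double bond.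

The forecaster reasoned that an oxygen donor on the diene and the aldehyde on the alkene make an electronically matched pair. It reasoned that the exo shape should cost something against the best path, and it expected a middling climb. For the reaction energy the forecaster argued that trading pi bonds for sigma bonds in an unstrained six-membered ring should release a lot of energy.

Convention for these notes: energies are given in electronic energy at ωB97M-V/def2-TZVP//B3LYP-D3(BJ)/def2-SVP in the gas phase, unless something else is named, and a barrier is counted from the separated molecules. The saddle point comes out with a 17.5 kcal/mol barrier in electronic energy above the separated molecules at ωB97M-V/def2-TZVP//B3LYP-D3(BJ)/def2-SVP in the gas phase. On the height of the climb, the blind forecast of 17.0 kcal/mol for the barrier in electronic energy above the separated molecules at ωB97M-V/def2-TZVP//B3LYP-D3(BJ)/def2-SVP in the gas phase lies 0.5 kcal/mol under the calculated value and counts as a hit. The product side lies at a -48.4 kcal/mol reaction energy in electronic energy between the separate, relaxed molecules of the two sides at ωB97M-V/def2-TZVP//B3LYP-D3(BJ)/def2-SVP in the gas phase. The blind forecast of -40.0 kcal/mol for the reaction energy in electronic energy between the separate, relaxed molecules of the two sides at ωB97M-V/def2-TZVP//B3LYP-D3(BJ)/def2-SVP in the gas phase lies 8.4 kcal/mol over the calculated value.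

Now the kinds of energy. With vibrations at absolute zero included I get a 19.0 kcal/mol barrier in electronic energy with zero-point energy above the separated molecules at ωB97M-V/def2-TZVP//B3LYP-D3(BJ)/def2-SVP in the gas phase. Reminder to self: the enthalpy of activation is the difference in enthalpy between the transition state and the chosen starting point, meaning electronic energy plus zero-point and thermal terms. Here that is an 18.3 kcal/mol barrier in enthalpy above the separated molecules at ωB97M-V/def2-TZVP//B3LYP-D3(BJ)/def2-SVP in the gas phase. Next in line stands a 32.4 kcal/mol barrier in free energy (harmonic, 1 atm) above the separated molecules at ωB97M-V/def2-TZVP//B3LYP-D3(BJ)/def2-SVP in the gas phase. Treating the soft vibrations differently gives a 33.1 kcal/mol barrier in free energy (low modes after Grimme, 1 atm) above the separated molecules at ωB97M-V/def2-TZVP//B3LYP-D3(BJ)/def2-SVP in the gas phase. Changing the standard state as well leaves a 31.2 kcal/mol barrier in free energy (low modes after Grimme, 1 M) above the separated molecules at ωB97M-V/def2-TZVP//B3LYP-D3(BJ)/def2-SVP in the gas phase.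

Last question: from where do I count? The two partners form a complex on the way in, and from there the same saddle point has a 20.5 kcal/mol barrier in electronic energy above the complex of the two partners at ωB97M-V/def2-TZVP//B3LYP-D3(BJ)/def2-SVP in the gas phase. With that zero the free-energy version is a 22.7 kcal/mol barrier in free energy (low modes after Grimme, 1 atm) above the complex of the two partners at ωB97M-V/def2-TZVP//B3LYP-D3(BJ)/def2-SVP in the gas phase. At the level of the geometry, counted from the complex of the two partners the barrier in electronic energy at B3LYP-D3(BJ)/def2-SVP in the gas phase is 5.7 kcal/mol higher than counted from the separated molecules. One caution: in a basis of this size each partner borrows the other's basis functions once the two are close, which lowers the complex and the transition state by a few kcal/mol against the separated molecules (basis-set superposition).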